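What do these two molecules carry at their reacting atoms, and which bonds change between them?

Start with the drawing, `O=[C:1]=[CH:4]Cl.CCC[CH:2]=[O:6]>>CCC[C@@H:2]1[C@H:4](Cl)[C:1](=O)[O:6]1`, and read the groups on the reacting atoms. As drawn, from left to right, this step is a [2+2] cycloaddition of a ketene with a carbonyl compound to a beta-lactone.

Take the ketene, `O=[C:1]=[CH:4]Cl`. Its C1 is the middle carbon of the chain: it carries a double bond to the unlabelled oxygen on one side and a double bond to C4 on the other, and it bears no hydrogen and no further group. C4 is the end carbon of that chain, and it bears one chlorine atom and one hydrogen. The chlorine sits directly on a reacting atom, one bond away from C1.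

Now the carbonyl compound, `CCC[CH:2]=[O:6]`, an aldehyde. Its C2 bears one hydrogen and a straight propyl chain of three carbons, and it is double-bonded to O6. O6 bears nothing else, and the propyl chain carries no substituent.

Between the two molecules two bonds form. C4-C2 joins the chlorine-bearing carbon to the aldehyde carbon, and C1-O6 joins the middle ketene carbon to the aldehyde oxygen. C4-C1 drops to a single bond, and C2-O6 drops to a single bond. The double bond from C1 to the unlabelled oxygen is drawn on both sides of the arrow.

The product, `CCC[C@H:2]1[O:6][C:1](=O)[C@H:4]1Cl`, contains a new four-membered ring of three carbons and one oxygen. Its C1 is now a carbonyl carbon bonded to O6, C4 keeps its chlorine and hydrogen, C2 keeps its propyl chain and hydrogen, and the drawing gives a defined configuration at both C4 and C2.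

In this class two molecules meet at the saddle point; level, geometries and harmonic frequencies: B3LYP-D3(BJ)/def2-SVP, gas phase; both barriers count from the separated molecules. Vibrations keep half a quantum each even at absolute zero: the zero-point energy; its change on the way to the saddle point goes into the barrier. In electronic energy 13.4 kcal/mol, with zero-point energy 15.0 kcal/mol: this reaction's correction comes to +1.6 kcal/mol. In the 380 reactions counted for this class the median correction is +1.6 kcal/mol, four in five from +1.2 kcal/mol to +1.9 kcal/mol. What to try on a further reaction of the class: add 1.6 kcal/mol, allow a margin of 0.4 kcal/mol; at least four cases in five stayed inside that. Here: 13.4 kcal/mol plus 1.6 kcal/mol makes 15.0 kcal/mol, against 15.0 kcal/mol computed: 0.0 kcal/mol apart, inside the margin.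

How often such an estimate holds was counted on some computed cases of the class; for further cases it may hold less often.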